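Start with what is drawn. The reactant `[H]/[N:2]=[CH:3]/[O:4][CH:8]1CC1` carries a cyclopropyl ring on oxygen: C8 is a ring carbon of that three-membered ring and is bonded to O4. O4 is bonded to C3, which bears one hydrogen and is double-bonded to N2. N2 has one hydrogen of its own and nothing else. In the product `C1C[CH:8]1[NH:2][CH:3]=[O:4]` the same ring carbon sits on nitrogen, and C3 is now double-bonded to O4.

So the cyclopropyl group moves from one end of a three-atom chain to the other. N2-C8 forms. O4-C8 breaks. C3-O4 rises to a double bond. N2-C3 drops to a single bond. The reacting atoms N2, C3, O4 and C8 make a ring of four atoms at the transition state.

What would one expect from these structures alone? The forecaster reasoned that a saturated carbon in a four-membered arrangement could not hold good bonding to both heteroatoms at once, so the barrier should be high. It thought that the cyclopropyl ring would give the migrating carbon no help, since inversion at that carbon should be hard and a positive charge there would find no support. The forecaster pictured the polarised bond to oxygen stretching first, and it expected the bond to nitrogen to close somewhat later. The forecaster judged the product to be considerably more stable than the reactant, and it expected a transition state roughly midway along the path. It also expected one continuous motion through a single transition state, with no plateau on the way.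

Now the path itself, from the reactant end. Two conventions come in here: charges are IAO charges and bond orders are Wiberg bond orders in the IAO basis, and what follows is electronic energy at B3LYP-D3(BJ)/def2-SVP in the gas phase wherever nothing else is named, with each barrier counted from the minimum at the reactant end of the path.

The thing to look at near the start is how C8 stands between its two heteroatoms. The calculation gives that at 5% of the stretch of the path in which the bonds change the electronic energy at B3LYP-D3(BJ)/def2-SVP in the gas phase is 25.9 kcal/mol above the minimum at the reactant end of the path, with N2-C8 at 2.40 Å (bond order 0.04), O4-C8 at 1.63 Å (0.83).

Next, where is the top and how high is it? According to the calculation, the transition state comes at 49% of the stretch of the path in which the bonds change. The climb to it comes out as a barrier of 58.4 kcal/mol in electronic energy above the minimum at the reactant end of the path at B3LYP-D3(BJ)/def2-SVP in the gas phase. A second level on the same geometries gives a barrier of 62.2 kcal/mol in electronic energy above the minimum at the reactant end of the path at ωB97M-V/def2-TZVP//B3LYP-D3(BJ)/def2-SVP in the gas phase. On the height, the blind forecast of 53.0 kcal/mol for the barrier in electronic energy above the minimum at the reactant end of the path at B3LYP-D3(BJ)/def2-SVP in the gas phase came out 5.4 kcal/mol too low. On the place of the top, the blind forecast that the transition state would be central holds: judged by how far the bond changes have come, the transition state is central.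

Beyond the top the same two distances are worth watching again, now with C8 close to its new partner. The calculation gives that at 99% of the stretch of the path in which the bonds change the electronic energy at B3LYP-D3(BJ)/def2-SVP in the gas phase is 13.1 kcal/mol above the minimum at the reactant end of the path, with N2-C8 at 1.64 Å (bond order 0.91), O4-C8 at 2.36 Å (0.02).

That leaves the question of how the two bonds at C8 share the journey. The calculation has it that O4-C8 reaches half of its change at 43% of the stretch of the path in which the bonds change, while N2-C8 reaches half of its change at 56% of that stretch. On the sequence, the blind forecast that O4-C8 would change before N2-C8 along the path has the numbers leaning in its favour: they put O4-C8 ahead, though not by enough on every measure for a firm call. On the course of the path as a whole, the forecast that the path would run in one stage holds: along the path the bonds change in one stage.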